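As drawn in `C[C@@H:1]1[C:8](c2cccc(C(F)(F)F)c2)=[CH:2][CH2:5][S:6]1(=O)=O>>C/[CH:1]=[C:8](\c1cccc(C(F)(F)F)c1)[CH:2]=[CH2:5].O=[S:6]=O`, C1 carries a methyl group and one hydrogen and is a stereocentre, and its ring neighbour C8 carries a phenyl ring with a trifluoromethyl group in a meta position. C8 is doubly bonded to C2, which bears one hydrogen, and C2 is joined to C5, a methylene carbon. S6 closes the ring between C5 and C1 and bears two oxo oxygens. The reactant is a neutral five-membered ring of four carbon atoms and one sulfur atom. The reaction splits it into two separate molecules, a diene and sulfur dioxide. C1-S6 breaks and C5-S6 breaks, and the sulfur departs with its two oxygens. Across the four carbons that remain, C1-C8 rises to a double bond, C2-C5 rises to a double bond, and C8-C2 drops to a single bond. In the open-chain diene, C1 is now a doubly bonded carbon with its methyl group and hydrogen, and the methyl group and the aryl ring stand on the same side of the new C1-C8 double bond as drawn. C5 is now a methylene end, doubly bonded to C2.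

The numbers of 34 reactions of our own computing, each, as drawn, a cheletropic loss of sulfur dioxide from a 3-sulfolene to a diene, stand together on a card (a summary in numbers, counted over reactions of one class) of this reaction's class; they all start from a 2-methyl-3-sulfolene with a group at position 3, or a 2-phenyl-3-sulfolene with a group at position 3 or 4; where a reaction has more than one path, the card counts the one that forms the new stereogenic double bond in the (Z) form. All energies here are electronic, at ωB97M-V/def2-TZVP//B3LYP-D3(BJ)/def2-SVP in the gas phase, and a barrier is measured from the minimum at the reactant end of the path. The card's barriers: median 33.0 kcal/mol; eight in ten from 31.9 kcal/mol to 37.2 kcal/mol. Estimating each member by the median of all the others gives a mean absolute error of 1.5 kcal/mol, and 74% of the members come out within two kcal/mol. The estimate for this reaction is 33.0 kcal/mol: the median of the members beside it. Calculated, this reaction's barrier is 32.5 kcal/mol. Against the card's middle eight tenths this barrier lies inside the span. Estimate and calculation lie 0.5 kcal/mol apart, the estimate too high; on the mean the card errs by 1.5 kcal/mol, so this miss is the smaller. Of the two breaking bonds the card counts, in each reaction, the shorter and the longer; at the saddle point, the shorter breaking bond (C1-S6 here) measures 2.17 Å to 2.29 Å in eight of ten of the card's reactions, 2.21 Å by the card's estimate and 2.21 Å in the calculation; the longer breaking bond (C5-S6 here) measures 2.36 Å to 2.52 Å in eight of ten of the card's reactions, 2.41 Å by the card's estimate and 2.38 Å in the calculation.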